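Two drawings go on the board today: the first reaction, `C[C:6](=[C:2]=O)[C@H:8](N)O>>C/[C:6]([CH:2]=O)=[C:8](\N)O`, and the second reaction, `C=[CH:3][CH:10](N)[N:1]=[O:9]>>C=[CH:3]/[N+:1]([O-:9])=[CH:10]/N`. Keep your eye on the atoms that carry a number; the rest of each drawing you can check off at the end.

What goes in on the left of the first reaction? A molecule with seven heavy atoms: four carbons, two oxygens and one nitrogen. Start at the oxygen end. The oxygen is double-bonded to C2, and C2 is double-bonded to C6. These two double bonds form a cumulated chain, the unit of a ketene. C6 carries a methyl group and a single bond to C8. C8 is the busy atom of the molecule: it bears an amino group, a hydroxy group and the hydrogen H8, and with C6 as its fourth neighbour it is a stereocentre, marked in the drawing. C2 has no hydrogen at the start. Now count the bonds to hydrogen: three on the methyl group, two on the amino group, one on the hydroxy group and H8 on C8, seven in all.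

Which bonds change? Trace H8. It leaves C8 and ends on C2. C2-H8 forms and C8-H8 breaks. The carbon chain shifts its double bond in the same step: C8-C6 rises to a double bond, and C6-C2 drops to a single bond. At the transition state H8, C8, C6 and C2 form a ring of four atoms. The methyl group, the amino group, the hydroxy group and the carbon-oxygen double bond on C2 stand on both sides of the arrow. At the end C2 carries the former H8 and the oxygen as an aldehyde group, and C6 and C8 share a double bond. C8 now bears the amino and hydroxy groups on that double bond, and its stereocentre is gone. The product is an isomer of the reactant: the same atoms with new connections.

The level is ωB97M-V/def2-TZVP on geometries from B3LYP-D3(BJ)/def2-SVP in the gas phase throughout; each barrier is counted from the minimum at the reactant end of the path. Zero-point and thermal terms come from a frequency calculation at B3LYP-D3(BJ)/def2-SVP, at 298.15 K. For the first reaction, in kcal/mol: 40.8 in electronic energy, 37.4 with zero-point energy, 37.0 as an enthalpy, 37.8 as a free energy (harmonic, 1 atm), 37.7 as a free energy (low modes after Grimme, 1 M).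

Now clear the board down to the second drawing. Its reactant has six heavy atoms: three carbons, two nitrogens and one oxygen. A methylene end is double-bonded to C3, and the two make up a vinyl group. C3 is single-bonded to C10. C10 bears an amino group, one hydrogen and N1, and N1 is double-bonded to O9 in a nitroso group. Count the bonds to hydrogen again: two on the methylene end, one on C3, one on C10 and two on the amino group, six in all. Every hydrogen keeps its atom from left to right.

Here a carbon moves. The vinyl group leaves C10 and ends on N1. C3-N1 forms and C10-C3 breaks. In the same step C10-N1 rises to a double bond and N1-O9 drops to a single bond. At the transition state three of the four named atoms, C3, C10 and N1, form a ring, and N1-O9, a bond that changes, lies outside it. At the end N1 carries the vinyl group, O9 and a double bond to C10. The drawing gives N1 a formal plus charge and O9 a formal minus charge. The product is a nitrone. The reactant carries no formal charge. C10 keeps its amino group and its hydrogen, and the vinyl group keeps its own double bond.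

From electronic energy to free energy, the second reaction's barrier in kcal/mol reads 35.9 (electronic energy), 34.4 (zero-point energy added), 33.9 (enthalpy), 35.8 (free energy, harmonic, 1 atm), 35.2 (free energy, low modes after Grimme, 1 M).

With the two drawings next to each other on the board, in the first reaction a hydrogen is among the atoms whose bonds form or break, in the second reaction none is; both start from one molecule and end as one; the two are paired because their electronic barriers lie within 5.0 kcal/mol, their heavy atoms within three, they share no molecule and are not of one class.

Read the left-hand sides again. In the first reaction the carbon that gives up a neighbour is C8, and it carries an amino group. In the second reaction the carbon that gives up a neighbour is C10, and it carries an amino group too. Each of these amino-bearing carbons ends in a double bond on the right. The moving atom is a hydrogen in the first reaction and a carbon of a vinyl group in the second reaction. The landing sites part as well. H8 ends on C2, two atoms along from C8. C3 lands on N1, the direct neighbour of C10. The new double bond joins two carbons in the first reaction, and a carbon and a nitrogen in the second reaction. The first reaction ends in a neutral drawing with an aldehyde group, the second reaction in a drawing with a plus and a minus charge.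

From 1 atm to 1 M neither free-energy barrier moves: in each reaction one species becomes one saddle point. Apart from the standard state, the last step moves the first reaction's barrier by -0.1 and the second's by -0.6 kcal/mol: the low modes' treatment after Grimme.

The first reaction's barrier is the higher in both: by 4.9 kcal/mol in electronic energy and by 2.5 kcal/mol in free energy (low modes after Grimme, 1 M), a gap narrower by 2.4 kcal/mol. Zero-point energy gives -1.9, the step to enthalpy +0.1, the step to free energy -1.1 and the last step +0.5 kcal/mol to the first reaction's barrier less the second's: in sum -2.4 kcal/mol, from +4.9 kcal/mol in electronic energy to +2.5 kcal/mol in free energy (low modes after Grimme, 1 M); a plus raises the first reaction's barrier against the second's. No other step moves the gap as far as zero-point energy does; among pairs of this kind (a hydrogen at the changing bonds in one reaction alone; both from one molecule to one) drawn as this one is, computed alike, in which one step leads at all, it is that step in 74 of every 100. With zero-point energy the first reaction's barrier changes by -3.4 and the second reaction's by -1.5 kcal/mol: the lower step, by 1.9 kcal/mol, is the first reaction's.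

C8-H8 is the bond that ties H8 to the carbon bearing the amino and hydroxy groups, right beside C6 of the cumulated chain. In the calculation, the first reaction has seven modes above 2,500 cm-1 in the reactant and six at the saddle point; the second has six and six; in both the first count equals the number of bonds to hydrogen atoms; C8-H8, the one bond to hydrogen that breaks in the first reaction, stands beside one such mode that is missing at its saddle point; the second reaction has no bond to hydrogen that breaks and keeps every such mode. Split between the stretches of bonds to hydrogen and everything else, the modes above 2,500 cm-1 move the first reaction's barrier by -4.1 and the second's by +0.4 kcal/mol: the first reaction's part is the lower by 4.5 kcal/mol; all other modes together move the first's by +0.7 and the second's by -1.9 kcal/mol. Back to our own two molecules, one shifting a hydrogen and one shifting a vinyl group: in this pair, as in 79 of 100 of its kind, the lower zero-point step is that of the reaction with a hydrogen among the atoms whose bonds form or break; here every pair of the kind is counted, whichever step leads, and only the two zero-point steps are compared. The modes above 2,500 cm-1 are the stretches of the bonds to hydrogen; in the first reaction the hydrogen whose bond breaks has no such stretch at the saddle point, and that stretch's zero-point energy comes off the barrier; the modes above 2,500 cm-1 put 4.5 kcal/mol between the two zero-point steps, and all other modes together take back 2.6 kcal/mol of it.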